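Which bonds change in `[C@@H]1(O)[C@H](O)C[C@:5]([O:7][C:4](C)=[O:3])(C(=O)OC)[CH2:8][C@H]1OC(=O)/C=C/c1ccc(O)c(O)c1>>O(C(=O)[C:5]1C[C@@H](O)[C@@H](O)[C@@H]([CH:8]=1)OC(/C=C/c1ccc(c(c1)O)O)=O)C.[O:7]=[C:4]([OH:3])C`, and how much energy does that take?

O3-H8 has to form, while C5-O7 and C8-H8 have to break. In the reactant H8 is bonded to C8; in the product it is bonded to O3. In the reactant O7 is bonded to C5; in the product it belongs to acetic acid.

Now look at what surrounds these atoms. C5 is a ring carbon that bears O7 and a methyl ester group. C8 is the ring methylene joined to C5. Its other ring neighbour bears the oxygen of a further ester, whose acid part holds a dihydroxyphenyl ring. The ring of the reactant is six-membered and also carries two hydroxyl groups. C4 is joined to O3, O7 and a methyl group, so the oxygen that receives H8 and the oxygen bonded to C5 belong to one acetate. In the drawn product, C5-C8 rises to a double bond. In the acetic acid, O7-C4 becomes double and C4-O3 falls to a single bond. The drawing shows a loss of acetic acid from an acetate.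

That leaves several open questions. How long are the three drawn bonds at the transition state? Does H8 stand nearer to C8 or to O3? How far has O7 moved off C5? And what of the bonds inside the acetate and between the two ring carbons?

Take the lengths. The optimised reactant has C5-O7 of length 1.45 Å at the reactant end of the path and C8-H8 at 1.09 Å at the reactant end. The saddle point shows 1.37 Å for O3-H8 and 2.08 Å for C5-O7 and 1.28 Å for C8-H8. Acetic acid on the product side has O3-H8 of length 0.98 Å at the end of the path.

Next, how far has each bond changed? GFN2-xTB gave the Wiberg bond orders. Around H8, the computation finds a bond order of 0.31 for O3-H8 at the transition state and a bond order of 0.50 for C8-H8. The carbon-oxygen bond to the leaving acetate comes to a bond order of 0.27 for C5-O7. Inside the acetate, the computed structure has a bond order of 1.43 for C4-O3 and a bond order of 1.47 for O7-C4. Between the two ring carbons stands a bond order of 1.32 for C5-C8.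

That brings us to your question about energy. The coordinates and energies come from OrbMol v2 (a neural network potential). The potential was fitted to ωB97M-V/def2-TZVPD. Every electronic energy includes a correction from a small network taught on like steps at the potential's target DFT level. Gas-phase electronic energy is meant, counted from the reactant-side minimum. How high is this step? It needs an activation barrier of 43.9 kcal/mol. And how do the two sides compare? The balance between them is a -4.6 kcal/mol reaction energy, between the path's two minima, where the products lie together as one complex. The barrier comes from a single starting conformer. Zero-point energy is left out of the electronic energies, and a hydrogen moves in this step. A hydrogen bond that is not drawn joins the former H8 to an ester oxygen at the end.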